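`CC(=O)N(N)[CH:1](N)[OH:4]`

Which bonds change when the hydroxyl-bearing carbon of this molecule gives off dihydrogen, and what margin does a further step with the same bond changes need on its barrier? The reacting carbon C1 carries a hydroxyl group, made up of O4 and H4, and a hydrogen, H1, as drawn in `CC(=O)N(N)[CH:1](N)[OH:4]>>CC(=O)N(N)[C:1](N)=[O:4].[H][H]`. A class here gathers steps in which the same bonds change; in this step a hydrogen-hydrogen bond forms, a carbon-hydrogen bond breaks, a hydrogen-oxygen bond breaks and a carbon-oxygen single bond becomes a double bond; its fellow members are steps that start from one molecule, from two public data sets, recomputed here. Membership goes by the changing bonds and by which of them share an atom, not by what else the molecule bears; the largest member has 9 non-hydrogen atoms.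

The reactant is one neutral, open-chain molecule, and the step gives two molecules from it. Beside O4 and H1, C1 bears two nitrogen substituents: an amino group, and a nitrogen that itself carries an amino group and an acetyl group. As drawn, C1 has four single bonds, and O4 has two, one to C1 and one to H4. H1 stands on carbon and H4 on oxygen, and these two atoms are the neighbours joined by C1-O4. In the step, C1-H1 breaks, O4-H4 breaks, H4-H1 forms, and C1-O4 rises to a double bond. The organic product has a new carbonyl group at C1, which now bears O4 and its two nitrogens, while O4 is bonded to C1 alone. The second product is dihydrogen, made of H4 and H1. At the saddle point, C1, H1, H4 and O4 form a ring of four atoms.

Both barriers count from the minimum at the reactant end of the path, at B3LYP-D3(BJ)/def2-SVP, with geometries and harmonic frequencies of that level, as an ideal gas at 298.15 K and 1 atm; in this class one molecule passes through the saddle point. From electronic to Gibbs free energy a barrier adds three changes: zero-point energy, thermal enthalpy, and entropy times minus the temperature. The electronic barrier of this step, 55.6 kcal/mol, becomes 50.5 kcal/mol in free energy: the correction amounts to -5.1 kcal/mol. -5.9 kcal/mol is the median correction over 102 of the class's steps, and -6.9 kcal/mol to -5.4 kcal/mol holds four in five of them; the step told here lies over that range. A margin of 1.0 kcal/mol around the electronic barrier less 5.9 kcal/mol took in at least four in five of these steps: keep it for a further step. What the median correction gives here, 49.7 kcal/mol, misses the computed 50.5 kcal/mol by 0.8 kcal/mol: inside the margin; the margin is the longer of that range's two sides from the median, so a step beyond the end nearer the median can still lie inside it.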